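Note to self on the rearrangement `CC(C)[C@H:4]([O:8][CH:5]=[CH2:6])[CH:9]=[CH2:3]>>CC(C)/[CH:4]=[CH:9]/[CH2:3][CH2:6][CH:5]=[O:8]`, boat transition state. On seeing the structures, the forecaster thought of a cyclic array of six atoms passed in a single saddle point. The drawn structures give the frame. O8 links C4 to C5, C5 is doubly bonded to C6, and C4 carries the isopropyl group and the vinyl group made of C9 and C3. C6-C3 forms and O8-C4 breaks. C5-O8 rises to a double bond and so does C4-C9. C6-C5 drops to a single bond and so does C9-C3.

The forecaster reasoned that both bond changes would be partly done at the saddle point. It expected the cleavage of the carbon-oxygen bond to run somewhat further than the making of the carbon-carbon bond, because oxygen should stabilise the developing partial charge. The forecaster argued that the isopropyl group on C4 should stabilise positive character building there, so that the breaking bond would be stretched further and the forming bond would stay long. With cleavage and formation weighed against each other, the forecaster judged that the transition state would be central.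

For the barrier, the forecaster assumed a usual chair value as the base. It reasoned that the boat should cost extra through eclipsing along the two changing bonds and, mistakenly, through a closer approach of the termini; it is the central atoms, C5 and C9, that come closer in a boat. The isopropyl group was expected to add nothing much on top.

Now the calculation, geometry before energy. The saddle point found has a single imaginary frequency of 367i cm-1, and the path runs in one stage. The calculation gives C6-C3 at 2.45 Å and O8-C4 at 2.02 Å at the transition state. For reference, the ends of the path show O8-C4 at 1.43 Å at the reactant end of the path and C6-C3 at 1.54 Å at the product end of the path.

A word on bookkeeping: the charges are IAO charges and the bond orders are of Wiberg's kind, in the IAO basis, at B3LYP-D3(BJ)/def2-SVP. By these bond orders, O8-C4 has made 62% of its change in bond order at the transition state, and C6-C3 has made 28% of its change in bond order. As a mean, on average the two forming and breaking bonds stand at 45% of their change in bond order. On the charges at the two ends of the breaking bond, the calculation gives O8 with a charge of -0.33 e at the reactant end of the path and C4 with a charge of 0.10 e. At the saddle point it gives O8 with a charge of -0.45 e at the transition state and C4 with a charge of 0.03 e. By these charges, the forecaster's guess that positive character would build at C4 does not hold.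

Then the energies, with the convention stated once: unless something else is named, an energy here is a free energy (harmonic, 1 M) at B3LYP-D3(BJ)/def2-TZVP on geometries from B3LYP-D3(BJ)/def2-SVP in the gas phase, and a barrier is counted from the reactant at its lowest located minimum. The calculation gives a barrier of 27.1 kcal/mol in free energy (harmonic, 1 M) above the reactant at its lowest located minimum at B3LYP-D3(BJ)/def2-TZVP//B3LYP-D3(BJ)/def2-SVP in the gas phase. For the whole step it gives a reaction energy of -18.6 kcal/mol in free energy (harmonic, 1 M) between the separate, relaxed molecules of the two sides at B3LYP-D3(BJ)/def2-TZVP//B3LYP-D3(BJ)/def2-SVP in the gas phase.

Verdicts, item by item. On the forming bond: the blind forecast of 2.35 Å for C6-C3 at the transition state came out 0.10 Å too short, which counts as a hit. On the breaking bond: the forecast of 2.00 Å for O8-C4 came out 0.02 Å too short, which counts as a hit. On the place of the saddle point along the path: the blind forecast that the transition state would be central holds: the saddle point is central. On the height of the climb: the blind forecast of 33.0 kcal/mol for the barrier in free energy (harmonic, 1 M) above the reactant at its lowest located minimum at B3LYP-D3(BJ)/def2-TZVP//B3LYP-D3(BJ)/def2-SVP in the gas phase came out 5.9 kcal/mol too high.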